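Start with the drawing. The ring partner is `O=C1C=CC(=O)[CH:3]=[C:1]1Cl`: a six-membered ring with two carbonyl groups and two carbon-carbon double bonds. Chlorine sits on C1, and C1 is double-bonded to C3, which carries a hydrogen. Each of these two carbons has a carbonyl carbon as its other ring neighbour. Labelled for the other double bond, the same molecule reads `O=C1C=C(Cl)C(=O)[CH:6]=[CH:5]1`: C5 and C6 each carry a hydrogen, each stands next to a carbonyl group, and the chlorine sits one carbon beyond the carbonyl next to C6. The second molecule is the nitrile oxide `[CH:10]#[N+:8][O-:2]`, with a hydrogen on its carbon end C10, N8 in the middle and O2 on the other end.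

That makes a fork on two counts: which ring double bond, and which way round. Each path forms two bonds, one from C10 and one from O2. Path 1 forms C10-C5 and O2-C6. Path 2 forms C10-C6 and O2-C5. Path 3 forms C10-C1 and O2-C3, as in `[CH:10]#[N+:8][O-:2].O=C1C=CC(=O)[CH:3]=[C:1]1Cl>>O=C1C=CC(=O)[C@@H:3]2[O:2][N:8]=[CH:10][C@:1]12Cl`. Path 4 forms C10-C3 and O2-C1. In each case the ring double bond drops to a single bond, the N8-C10 triple bond drops to a double bond, and a five-membered ring closes onto the six-membered one.

The forecaster reasoned that C1 would have to become a fully substituted carbon and that the forming bond to it would give up the chlorine's conjugation. The forecaster expected that both paths across C5-C6 would have barriers below both paths across C1-C3. For C5-C6 the forecaster reasoned that the chlorine would pull on its neighbouring carbonyl and that C10 would go to C5 as the carbon beta to that carbonyl; path 1 should then lie below path 2. On C1-C3 the forecaster argued that O2 should bond to the substituted C1 and that C10 should bond to the open C3; path 4 should then lie below path 3.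

Here the level is ωB97M-V/def2-TZVP//B3LYP-D3(BJ)/def2-SVP in the gas phase, energies are told in electronic energy and a barrier is measured from the separated molecules, save where something else is named. The blind forecast that the barriers would rise in the order path 1, path 2, path 4 and path 3 holds as far as the calculation tells them apart: in rising order of the barrier in electronic energy above the separated molecules at ωB97M-V/def2-TZVP//B3LYP-D3(BJ)/def2-SVP in the gas phase: path 1, 11.0 kcal/mol, and path 2, 11.1 kcal/mol, and path 4, 12.0 kcal/mol, about the same; path 3, 14.5 kcal/mol.

Take the pair across C5-C6. The barrier in electronic energy above the separated molecules at ωB97M-V/def2-TZVP//B3LYP-D3(BJ)/def2-SVP in the gas phase of path 2 and that of path 1 lie 0.1 kcal/mol apart, which counts as about the same, and path 1 and path 2 lie too close to name a winner. Across the two double bonds, the barrier in electronic energy above the separated molecules at ωB97M-V/def2-TZVP//B3LYP-D3(BJ)/def2-SVP in the gas phase of path 1 lies 3.5 kcal/mol below that of path 3.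

Now the saddle points. The reacting atoms form a ring of five atoms on each path. For the progress figures, by bond order is meant the Wiberg bond order in the IAO basis, at B3LYP-D3(BJ)/def2-SVP. Across C1-C3 the calculation has lengths of 2.09 Å for C10-C1 and 2.28 Å for O2-C3 at the transition state of path 3. Here C10-C1 stands at 36% of its change in bond order, and O2-C3 stands at 27% of its change in bond order. The other orientation on that bond has lengths of 2.09 Å for C10-C3 and 2.43 Å for O2-C1 at the transition state of path 4. Here C10-C3 stands at 36% of its change in bond order, and O2-C1 stands at 18% of its change in bond order. At the transition state of path 4, O2-C1 is less advanced than C10-C3. Across C5-C6 the structure shows lengths of 2.12 Å for C10-C5 and 2.34 Å for O2-C6 at the transition state of path 1. Here C10-C5 stands at 34% of its change in bond order, and O2-C6 stands at 23% of its change in bond order. With the ends swapped, the optimised structure has lengths of 2.13 Å for C10-C6 and 2.32 Å for O2-C5 at the transition state of path 2. Here C10-C6 stands at 34% of its change in bond order, and O2-C5 stands at 25% of its change in bond order. The transition state is early in all four paths.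

Now the product side. In rising order of the reaction energy in electronic energy between the separate, relaxed molecules of the two sides at ωB97M-V/def2-TZVP//B3LYP-D3(BJ)/def2-SVP in the gas phase: path 4, -42.1 kcal/mol; path 1, -40.6 kcal/mol, and path 2, -40.4 kcal/mol, about the same; path 3, -36.6 kcal/mol.

A second reading of the same saddle points comes to a barrier on path 1 of 6.5 kcal/mol in electronic energy above the separated molecules at B3LYP-D3(BJ)/def2-SVP in the gas phase and a barrier on path 2 of 6.8 kcal/mol in electronic energy above the separated molecules at B3LYP-D3(BJ)/def2-SVP in the gas phase. Beside these stand a barrier on path 4 of 7.3 kcal/mol in electronic energy above the separated molecules at B3LYP-D3(BJ)/def2-SVP in the gas phase and a barrier on path 3 of 10.3 kcal/mol in electronic energy above the separated molecules at B3LYP-D3(BJ)/def2-SVP in the gas phase.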